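The benzyl member is drawn as `c1ccc(CC[S@H+:5][SiH2-:9])cc1>>c1ccc(CC[S:5][SiH3:9])cc1`, and the 4-fluorophenyl member as `Fc1ccc(C[S@H+:5][SiH2-:9])cc1>>Fc1ccc(C[S:5][SiH3:9])cc1`.

Each of the two reactions drawn here, read from left to right, is a shift of a hydrogen from sulfur to silicon in the Lewis adduct of a silylene with a single thiol molecule, the second half of the insertion into the S-H bond, computed in the gas phase.

The single change between the two structures lies in the carbon substituent on S5. In the benzyl member, S5 carries a chain of two methylene units ending in an unsubstituted phenyl ring. In the 4-fluorophenyl member, S5 carries one methylene unit joined to a phenyl ring, with a fluorine atom at the ring position opposite that methylene. The changed group thus sits directly on S5, an atom that loses a bond, while the ring and the fluorine atom lie further off. Each reactant is overall neutral, drawn with a formal positive charge on S5 and a formal negative charge on Si9. S5 bears H5, the carbon substituent and Si9, and Si9 bears two hydrogens besides. In both reactions Si9-H5 forms and S5-H5 breaks. S5-Si9 is drawn as a single bond on both sides of each arrow. Each product carries no formal charges: S5 is bonded to the carbon substituent and to Si9, and Si9 bears three hydrogens, the former H5 among them.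

Each structure is the one optimised in the gas phase, with the solvent model added by a single-point calculation; all barriers here are electronic energies from one level, B3LYP-D3(BJ)/def2-SVP; either member's barrier starts from the reactant at its lowest located minimum; no lower barrier is named where the two lie within 1.0 kcal/mol.

The benzyl member's barrier stands at 17.9 kcal/mol and the 4-fluorophenyl member's at 15.9 kcal/mol in the gas phase; the gap is 2.0 kcal/mol, and the lower barrier is the 4-fluorophenyl member's.

In a conductor-like polarizable continuum model of toluene the barrier is 19.4 kcal/mol for the benzyl member and 18.1 kcal/mol for the 4-fluorophenyl member: the two lie 1.3 kcal/mol apart, and the 4-fluorophenyl member has the lower barrier.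

From the gas phase to the conductor-like model of toluene the benzyl member's barrier moves by +1.5 kcal/mol and the 4-fluorophenyl member's by +2.2 kcal/mol; taken as the 4-fluorophenyl member's barrier less the benzyl member's, the gap is -2.0 kcal/mol in the gas phase and -1.3 kcal/mol in the conductor-like model of toluene, a move of 0.7 kcal/mol.

Among 123 counted pairs that 117 reactions of the class form, a gap moves by 0.2 kcal/mol in the median where a barrier moves by 2.1 kcal/mol (sizes alone), and by 0.4 kcal/mol or less in eight pairs of ten; of the 50 pairs whose gap is called in the gas phase, the order in the conductor-like model of toluene is the same in 43, the reverse in none and too close to call in 7; this pair is one of those counted.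

If a further pair of this class is in question, the gap in the gas phase carries over to the conductor-like model of toluene as it is, within 0.4 kcal/mol in eight cases of ten; the barriers themselves move at least twice as far: 2.1 kcal/mol in the median against 0.2 kcal/mol; what is counted is what the change of medium does to a pair's gap, not the error of the continuum model.

Worked on this pair: a move of 0.7 kcal/mol, beyond the allowance of 0.4 kcal/mol; the 4-fluorophenyl member has the lower barrier in the gas phase and in the conductor-like model of toluene alike: the order holds.

How often such an estimate holds was counted on some computed cases of the class; for further cases it may hold less often.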